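In `CCC[C:8]#[N+:5][S-:7].C[Se][CH:6]=[CH2:9]>>CCC[C:8]1=[N:5][S:7][C@H:6]([Se]C)[CH2:9]1`, a propyl group sits on C8, N5 next to it carries the positive charge, and S7 on N5 carries the negative one. On the alkene, a methylselanyl group sits on C6, and C9 is a methylene end.

Two bonds form, C8-C9 and S7-C6. C9-C6 drops to a single bond, and C8-N5, drawn triple on the left, stands double on the right. The drawn product is a five-membered ring.

The step drawn here, read from left to right, is a 1,3-dipolar cycloaddition of a nitrile sulfide to an alkene.

How high is the barrier of this step, and how much energy does the step release? The saddle point and the minima on both sides were optimised at B3LYP-D3(BJ)/def2-SVP, and each other level named here is a single point on those geometries. For the energies, the level is B3LYP-D3(BJ)/def2-SVP in the gas phase and the energies are given in electronic energy, unless something else is named; a barrier is counted from the separated molecules. On that footing the step has a barrier in electronic energy above the separated molecules at B3LYP-D3(BJ)/def2-SVP in the gas phase that comes to 2.4 kcal/mol. It also comes with a -45.0 kcal/mol reaction energy in electronic energy between the separate, relaxed molecules of the two sides at B3LYP-D3(BJ)/def2-SVP in the gas phase.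

Three other levels stand open. What barrier does the first of them put on these structures? This single point yields a barrier in electronic energy above the separated molecules at B3LYP/6-31G(d)//B3LYP-D3(BJ)/def2-SVP in the gas phase that comes to 12.0 kcal/mol. It also yields a -35.8 kcal/mol reaction energy in electronic energy between the separate, relaxed molecules of the two sides at B3LYP/6-31G(d)//B3LYP-D3(BJ)/def2-SVP in the gas phase. How far does the barrier lie from the opening number? Set against B3LYP-D3(BJ)/def2-SVP, B3LYP/6-31G(d)//B3LYP-D3(BJ)/def2-SVP raises the barrier, counted from the separated molecules, by 9.6 kcal/mol, both in electronic energy in the gas phase.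

Now the basis set stays and the functional changes. What comes out for the same saddle point? Here the calculation finds a barrier in electronic energy above the separated molecules at M06-2X/6-31G(d)//B3LYP-D3(BJ)/def2-SVP in the gas phase that comes to 7.9 kcal/mol. Beside it stands a -48.9 kcal/mol reaction energy in electronic energy between the separate, relaxed molecules of the two sides at M06-2X/6-31G(d)//B3LYP-D3(BJ)/def2-SVP in the gas phase. And the shift? Set against B3LYP-D3(BJ)/def2-SVP, M06-2X/6-31G(d)//B3LYP-D3(BJ)/def2-SVP raises the barrier, counted from the separated molecules, by 5.5 kcal/mol, both in electronic energy in the gas phase.

The last level carries another functional and another basis set. How high is the barrier there? The single point delivers a barrier in electronic energy above the separated molecules at ωB97M-V/def2-TZVP//B3LYP-D3(BJ)/def2-SVP in the gas phase that comes to 8.9 kcal/mol. Its companion for the whole step is a -51.1 kcal/mol reaction energy in electronic energy between the separate, relaxed molecules of the two sides at ωB97M-V/def2-TZVP//B3LYP-D3(BJ)/def2-SVP in the gas phase. What shift remains to be read? Set against B3LYP-D3(BJ)/def2-SVP, ωB97M-V/def2-TZVP//B3LYP-D3(BJ)/def2-SVP raises the barrier, counted from the separated molecules, by 6.5 kcal/mol, both in electronic energy in the gas phase.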